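Student: When somebody quotes the barrier for this cycloaddition, which number do they mean?

Tutor: Look at the structures before any number. The dipole `[CH:6]#[N+:4][CH2-:1]` has a methylene end C1 with a formal negative charge, a positively charged N4 in the middle, and a terminal carbon C6 that carries one hydrogen. The alkene partner `[CH2:8]=[CH:7]C(=O)c1ccco1` has an unsubstituted methylene C8, and its neighbour C7 bears a ketone whose other side is a furan ring. In the product `O=C(c1ccco1)[C@@H:7]1[CH:6]=[N:4][CH2:1][CH2:8]1` the C6-C7 bond forms and the C1-C8 bond forms, so a five-membered ring with one nitrogen closes. C7-C8 drops to a single bond, and C6-N4 drops from a triple to a double bond.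

From the structures alone, the forecaster reasoned that such a dipole should be very reactive toward an alkene from which the ketone pulls density. It thought that the s-cis shape would bring a touch of repulsion from the carbonyl oxygen, yet it expected the climb to stay low. For the reaction energy, the forecaster argued that two pi bonds would become two sigma bonds. It expected the dipole to relax into a stable imine, so the energy should be strongly negative.

Now the convention: what follows is electronic energy at ωB97M-V/def2-TZVP on geometries from B3LYP-D3(BJ)/def2-SVP in the gas phase wherever nothing else is named, with each barrier counted from the separated molecules. For this saddle point the calculation gives a barrier in electronic energy above the separated molecules at ωB97M-V/def2-TZVP//B3LYP-D3(BJ)/def2-SVP in the gas phase that comes to 0.1 kcal/mol. On the height of the climb, the blind forecast of 11.0 kcal/mol for the barrier in electronic energy above the separated molecules at ωB97M-V/def2-TZVP//B3LYP-D3(BJ)/def2-SVP in the gas phase lies 10.9 kcal/mol over the calculated value. The two sides of the equation are separated by a reaction energy of -76.1 kcal/mol in electronic energy between the separate, relaxed molecules of the two sides at ωB97M-V/def2-TZVP//B3LYP-D3(BJ)/def2-SVP in the gas phase. The blind forecast of -52.0 kcal/mol for the reaction energy in electronic energy between the separate, relaxed molecules of the two sides at ωB97M-V/def2-TZVP//B3LYP-D3(BJ)/def2-SVP in the gas phase lies 24.1 kcal/mol over the calculated value.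

The same saddle point carries other numbers too. With vibrations in their ground state counted, one finds a barrier in electronic energy with zero-point energy above the separated molecules at ωB97M-V/def2-TZVP//B3LYP-D3(BJ)/def2-SVP in the gas phase that comes to 1.7 kcal/mol. Next comes a barrier in enthalpy above the separated molecules at ωB97M-V/def2-TZVP//B3LYP-D3(BJ)/def2-SVP in the gas phase that comes to 1.0 kcal/mol. The free energy of activation is the free energy of the transition state minus that of the starting molecules, at a stated temperature and standard state. Here that means a barrier in free energy (harmonic, 1 atm) above the separated molecules at ωB97M-V/def2-TZVP//B3LYP-D3(BJ)/def2-SVP in the gas phase that comes to 13.3 kcal/mol. Treating the low modes differently yields a barrier in free energy (low modes after Grimme, 1 atm) above the separated molecules at ωB97M-V/def2-TZVP//B3LYP-D3(BJ)/def2-SVP in the gas phase that comes to 14.1 kcal/mol. Changing the standard state of the harmonic value leaves a barrier in free energy (harmonic, 1 M) above the separated molecules at ωB97M-V/def2-TZVP//B3LYP-D3(BJ)/def2-SVP in the gas phase that comes to 11.4 kcal/mol.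

Then the level of theory: with the saddle point and the minima on both sides kept as optimised at B3LYP-D3(BJ)/def2-SVP, the barrier in electronic energy above the separated molecules in the gas phase comes to -2.2 kcal/mol at B3LYP-D3(BJ)/def2-SVP, 3.2 kcal/mol at B3LYP/6-31G(d), -1.2 kcal/mol at M06-2X/6-311+G(d,p), 1.5 kcal/mol at ωB97X-D/def2-TZVP and 0.1 kcal/mol at ωB97M-V/def2-TZVP. As for a surrounding medium, going from the gas phase to the SMD (solvation model based on density) continuum model of acetonitrile at B3LYP-D3(BJ)/def2-SVP, in electronic energy, moves the barrier, counted from the separated molecules, by 0.2 kcal/mol, which counts as about the same, and going from the gas phase to the SMD (solvation model based on density) continuum model of toluene at B3LYP-D3(BJ)/def2-SVP, in electronic energy, moves the barrier, counted from the separated molecules, by 0.1 kcal/mol, which counts as about the same.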